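On seeing the two structures, the forecaster thought of a ring-forming addition between a three-atom unit and a double bond. The pieces are quickly read off the drawings: partner A is `N#C[C:8]#[N+:2][O-:9]`, which bears N2, C8 and O9, and partner B is `CN(C)/[CH:4]=[CH:7]/C#N`, which bears C4 and C7. In partner A a cyano group hangs on C8, and the chain runs on from C8 through N2 to O9, with a formal positive charge on N2 and a formal negative charge on O9. In partner B the dimethylamino group stands on C4 and a cyano group on C7. Two bonds form, C8-C4 and O9-C7, and the product `CN(C)[C@@H:4]1[C:8](C#N)=[N:2][O:9][C@H:7]1C#N` is a ring of five atoms that carries the amino group on C4 and one cyano group each on C8 and C7.

The forecaster reasoned that the cyano group should make partner A poor in electrons, with C8 as the end that would seek electrons. It reasoned that the amino group would push electron density into the double bond of partner B. The forecaster argued that such a pairing should give a polar transition state. It expected the carbon-carbon contact to be appreciably shortened there, while the oxygen-carbon contact should still be long. The forecaster thought that polar character would make the climb easier than in an ordinary addition of this kind. It assumed that the complex of the two partners would already hold some of the stabilising contact, so the climb from there was expected to be small. With such a climb and one contact still long, the forecaster concluded that the saddle point would come early.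

Now to what the calculation delivers, geometry before energy. The five reacting atoms close into a ring at the saddle point, and the path runs in one stage. The optimised saddle point has C8-C4 at 2.15 Å at the transition state, and the forecast of 2.15 Å for C8-C4 is exactly the calculated value and counts as a hit. The other new contact is found as O9-C7 at 2.20 Å. The forecast of 2.75 Å for O9-C7 is 0.55 Å longer than the calculated value. For scale, the finished ring shows C8-C4 at 1.53 Å at the product end of the path and O9-C7 at 1.45 Å.

How far have the bonds come at the saddle point? A word on terms is needed here: by bond order is meant the Wiberg bond order in the IAO basis, by charge the IAO charge, at B3LYP-D3(BJ)/def2-SVP. The two new bonds are described by a bond order of 0.34 for C8-C4 at the transition state and a bond order of 0.28 for O9-C7. The two forming bonds have made 33% of their change in bond order on average. As for where the saddle point lies along the path, the blind forecast that the transition state would be early holds: this is an early transition state. Electron density also moves between the two molecules: partner A has taken up 0.20 e of charge at the transition state.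

That leaves the height of the climb. On conventions, barriers are counted from the complex of the two partners; unless something else is named they are given in electronic energy, in the gas phase, at ωB97M-V/def2-TZVP//B3LYP-D3(BJ)/def2-SVP. Bending each molecule into its saddle-point shape has a price, and the electronic distortion energy of partner A at B3LYP-D3(BJ)/def2-SVP in the gas phase, 30.6 kcal/mol, is larger than that of partner B, 8.4 kcal/mol. Against that price stands an electronic interaction energy of -23.1 kcal/mol between the two distorted partners at the transition state at B3LYP-D3(BJ)/def2-SVP in the gas phase. Across the whole step the computed path has a reaction energy of -30.4 kcal/mol in electronic energy between the minima at the two ends of the path at ωB97M-V/def2-TZVP//B3LYP-D3(BJ)/def2-SVP in the gas phase. The climb itself comes out as a barrier in electronic energy above the complex of the two partners at ωB97M-V/def2-TZVP//B3LYP-D3(BJ)/def2-SVP in the gas phase that comes to 24.4 kcal/mol. On this height, the blind forecast of 6.0 kcal/mol for the barrier in electronic energy above the complex of the two partners at ωB97M-V/def2-TZVP//B3LYP-D3(BJ)/def2-SVP in the gas phase lies 18.4 kcal/mol under the calculated value.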